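`F/[CH:1]=[CH:3]/[CH:8]=[CH2:6].Clc1ccccc1[CH:7]=[O:9]`

Only one thing changes between today's two reactions: the group on C7, the aldehyde carbon. In one member it is 2-chlorophenyl, in the other acetoxymethyl. Here is the 2-chlorophenyl reaction as drawn: `F/[CH:1]=[CH:3]/[CH:8]=[CH2:6].Clc1ccccc1[CH:7]=[O:9]>>F[C@@H:1]1[CH:3]=[CH:8][CH2:6][O:9][C@@H:7]1c1ccccc1Cl`. For the acetoxymethyl member, swap the aldehyde for `CC(=O)OC[CH:7]=[O:9]`; the diene `F/[CH:1]=[CH:3]/[CH:8]=[CH2:6]` is the same in both.

Read the drawings with me. On the 2-chlorophenyl side, C7 is attached straight to a benzene ring that has chlorine on the neighbouring ring carbon. On the acetoxymethyl side, C7 is attached to a methylene carbon, and that carbon holds the oxygen of an ester group. Where does the change sit, then? Right on a reacting atom. C7 is one end of the new bond C1-C7, and O9, its partner in the carbonyl, is one end of the new bond C6-O9. Two bonds form, and a six-membered ring closes. In the same step C7-O9 drops to a single bond, C1-C3 and C8-C6 drop to single bonds, and C3-C8 rises to a double bond.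

You now have three questions to keep in mind. What happens to the barrier? What happens to each new bond at the transition state? And where does the step end?

Take the barrier. Here the level is ωB97M-V/def2-TZVP//B3LYP-D3(BJ)/def2-SVP in the gas phase, energies are told in electronic energy and a barrier is measured from the separated molecules, save where something else is named. What do the two members have? Going from the 2-chlorophenyl member to the acetoxymethyl member lowers the barrier in electronic energy above the separated molecules at ωB97M-V/def2-TZVP//B3LYP-D3(BJ)/def2-SVP in the gas phase by 1.6 kcal/mol, from 25.7 kcal/mol to 24.1 kcal/mol.

Now open up the two transition states. By bond order is meant the Wiberg bond order in the IAO basis, by charge the IAO charge, at B3LYP-D3(BJ)/def2-SVP. The group sits on C7. You start, then, with the bond that C7 itself makes: how long is C1-C7 in each member? C1-C7 at the transition state of the 2-chlorophenyl member, 2.12 Å, is longer than that bond at the transition state of the acetoxymethyl member, 2.04 Å. Turn to the other new bond, at the oxygen end, C6-O9. C6-O9 at the transition state of the 2-chlorophenyl member, 1.92 Å, is shorter than that bond at the transition state of the acetoxymethyl member, 2.03 Å. Which of the two has come further in the 2-chlorophenyl member? At the transition state of the 2-chlorophenyl member, C6-O9 and C1-C7 are about equally far along. And where on the path do the saddle points stand? The transition state is central in both members. What about the charge on the four atoms that take part in the new bonds? The two members are about the same in the charge on C1, the charge on C6, the charge on C7 and the charge on O9, all at the transition state.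

Where does each member end up? The reaction energy in electronic energy between the separate, relaxed molecules of the two sides at ωB97M-V/def2-TZVP//B3LYP-D3(BJ)/def2-SVP in the gas phase for the acetoxymethyl member, -28.4 kcal/mol, is lower than that for the 2-chlorophenyl member, -26.3 kcal/mol. A second pair of barriers stands beside the first for you to read: the barrier in electronic energy above the separated molecules at B3LYP-D3(BJ)/def2-SVP in the gas phase for the 2-chlorophenyl member, 19.9 kcal/mol, is higher than that for the acetoxymethyl member, 17.0 kcal/mol. Does the C1-C7 distance at the transition state go along with the barrier in this pair? In this pair the lower barrier in electronic energy above the separated molecules at ωB97M-V/def2-TZVP//B3LYP-D3(BJ)/def2-SVP in the gas phase goes with the shorter C1-C7 distance at the transition state.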